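Start with what the drawing alone can vouch for. In `Cc1ccc([C@@H:7](C)/[CH:2]=[CH:4]\[CH:5]=[CH2:8])cc1` the carbon C7 carries four things: H7, a methyl group, a para-methylphenyl ring and the chain that begins at C2. C2 and C4 are joined by a double bond, C4 and C5 by a single bond, and C5 by a double bond to C8, a methylene end. H7 and C8 sit at opposite ends of this diene chain. The step as drawn is `Cc1ccc([C@@H:7](C)/[CH:2]=[CH:4]\[CH:5]=[CH2:8])cc1>>Cc1ccc(/[C:7](C)=[CH:2]\[CH:4]=[CH:5]/[CH3:8])cc1`. Read from left to right, the H7-C8 bond forms and the H7-C7 bond breaks. C7-C2 and C4-C5 rise to double bonds, while C2-C4 and C5-C8 drop to single bonds. As drawn, from left to right, this step is a [1,5]-sigmatropic hydrogen shift.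

The forecaster reasoned that the tertiary benzylic carbon-hydrogen bond at C7 would be weakened. The barrier should sit below that of an unsubstituted pentadiene shift. It reasoned that the new double bond at C7 would be conjugated with the ring and that the step would run downhill. A downhill shift of this type should have its transition state toward the reactant side, so the forecaster judged that it would be early. The forecaster assumed a concerted shift and expected a path with a single stage. It reasoned that the H7-C7 bond would have to loosen before H7 could settle on C8, so it expected H7-C7 to change before H7-C8.

Each of those claims deserves a test. For the tests that come, energies are given in electronic energy at B3LYP-D3(BJ)/def2-SVP in the gas phase and a barrier is counted from the minimum at the reactant end of the path, unless something else is named. The bond orders are of Wiberg's kind, in the IAO basis and the charges are IAO charges.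

Take H7 as it stands between C7 and C8: which carbon has the firmer grip? 50% of the way along the stretch of the path in which the bonds change, the electronic energy at B3LYP-D3(BJ)/def2-SVP in the gas phase lies 30.5 kcal/mol above the minimum at the reactant end of the path; H7-C8 measures 1.49 Å (bond order 0.40), H7-C7 measures 1.40 Å (0.50). And where exactly is the transition state? The transition state lies at 53% of the stretch of the path in which the bonds change.

How high is that saddle? The calculation gives a barrier that comes to 35.7 kcal/mol above the minimum at the reactant end of the path, in electronic energy at ωB97M-V/def2-TZVP//B3LYP-D3(BJ)/def2-SVP in the gas phase. The path's own level has a barrier that comes to 30.8 kcal/mol above the minimum at the reactant end of the path, in electronic energy at B3LYP-D3(BJ)/def2-SVP in the gas phase. The blind forecast of 29.0 kcal/mol for the barrier in electronic energy above the minimum at the reactant end of the path at B3LYP-D3(BJ)/def2-SVP in the gas phase was 1.8 kcal/mol too low, which counts as a hit.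

Do H7-C7 and H7-C8 really change one after the other? The blind forecast that H7-C7 would change before H7-C8 along the path does not hold: along the path H7-C7 and H7-C8 change together. Does the transition state really sit toward the reactant side? The blind forecast that the transition state would be early does not hold: at the transition state the two forming and breaking bonds stand, on average, at 50% of their change in bond order; under 40% counts as early and over 60% as late, so it is central; the per cent of the stretch measures something else, the place on the way. How many stages does the path run in? The blind forecast that the path would run in one stage holds: the path runs in one stage.

Is H7 really lost to C7 near the close of the stretch? 97% of the way along the stretch of the path in which the bonds change, the electronic energy at B3LYP-D3(BJ)/def2-SVP in the gas phase lies 12.1 kcal/mol above the minimum at the reactant end of the path; H7-C8 measures 1.11 Å (bond order 0.90), H7-C7 measures 2.04 Å (0.05). The point at 97% of that stretch is not the path's end: its energy stands 19.1 kcal/mol above the minimum at the product end of the path. The step has a -7.0 kcal/mol reaction energy between the minima at the two ends of the path, in electronic energy at B3LYP-D3(BJ)/def2-SVP in the gas phase.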